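`C[S@@:4](=O)[O:7][CH2:2][C:1](c1cccc(F)c1)=[CH2:6]`

A ring of five atoms, S4, O7, C2, C1 and C6, is where the bonds change in this step: `C[S@@:4](=O)[O:7][CH2:2][C:1](c1cccc(F)c1)=[CH2:6]>>C[S@:4](=O)([CH2:6][C:1](c1cccc(F)c1)=[CH2:2])=[O:7]`. As drawn, from left to right, this step is a [2,3] rearrangement of an allyl sulfinate to an allyl sulfone. In the reactant, S4 carries the methyl group, a doubly bound oxygen and O7; O7 leads on to C2, C2 to C1, and C1 to the terminal methylene C6 through the drawn double bond. C1 also carries the fluorophenyl group, on both sides of the arrow. In the product, O7 is bound to S4 alone, C6 is bound to S4, and C2 has become the terminal methylene. Reading across, C6-S4 forms and C2-O7 breaks. Along the chain between them, C1-C2 rises to a double bond, C6-C1 drops to a single bond, and O7-S4 gains double-bond character.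

How high is the saddle point that lies between these two structures? How much does that height depend on the kind of energy in which it is quoted? And where does the step lead?

The setting, unless another is named: electronic energy, ωB97M-V/def2-TZVP//B3LYP-D3(BJ)/def2-SVP, the gas phase; a barrier is measured from the reactant at its lowest located minimum. On that footing the calculation gives a 36.3 kcal/mol barrier above the reactant at its lowest located minimum, in electronic energy at ωB97M-V/def2-TZVP//B3LYP-D3(BJ)/def2-SVP in the gas phase. Zero-point energy is the vibrational energy that a molecule retains even in its lowest vibrational state. With this term in place, the step has a 35.0 kcal/mol barrier above the reactant at its lowest located minimum, in electronic energy with zero-point energy at ωB97M-V/def2-TZVP//B3LYP-D3(BJ)/def2-SVP in the gas phase. Read as a shift, going from electronic energy to electronic energy with zero-point energy at B3LYP-D3(BJ)/def2-SVP in the gas phase lowers the barrier, counted from the reactant at its lowest located minimum, by 1.3 kcal/mol. Enthalpy is the next kind of energy, and here the step has a 34.7 kcal/mol barrier above the reactant at its lowest located minimum, in enthalpy at ωB97M-V/def2-TZVP//B3LYP-D3(BJ)/def2-SVP in the gas phase. Counted as a shift, going from electronic energy to enthalpy at B3LYP-D3(BJ)/def2-SVP in the gas phase lowers the barrier, counted from the reactant at its lowest located minimum, by 1.6 kcal/mol.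

In the harmonic treatment the step has a 35.7 kcal/mol barrier above the reactant at its lowest located minimum, in free energy (harmonic, 1 atm) at ωB97M-V/def2-TZVP//B3LYP-D3(BJ)/def2-SVP in the gas phase. Going from electronic energy to free energy (harmonic, 1 atm) at B3LYP-D3(BJ)/def2-SVP in the gas phase moves the barrier, counted from the reactant at its lowest located minimum, by 0.6 kcal/mol, which counts as about the same. The low modes are the next choice. Treated after Grimme, they give the step a 35.3 kcal/mol barrier above the reactant at its lowest located minimum, in free energy (low modes after Grimme, 1 atm) at ωB97M-V/def2-TZVP//B3LYP-D3(BJ)/def2-SVP in the gas phase. Going from electronic energy to free energy (low modes after Grimme, 1 atm) at B3LYP-D3(BJ)/def2-SVP in the gas phase moves the barrier, counted from the reactant at its lowest located minimum, by 1.0 kcal/mol, which counts as about the same. The standard state is the remaining choice. With the molar standard state, the harmonic treatment gives a 35.7 kcal/mol barrier above the reactant at its lowest located minimum, in free energy (harmonic, 1 M) at ωB97M-V/def2-TZVP//B3LYP-D3(BJ)/def2-SVP in the gas phase. The treatment after Grimme gives a 35.3 kcal/mol barrier above the reactant at its lowest located minimum, in free energy (low modes after Grimme, 1 M) at ωB97M-V/def2-TZVP//B3LYP-D3(BJ)/def2-SVP in the gas phase.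

Where the step leads is the last question. The step shows a 2.8 kcal/mol reaction energy between the minima at the two ends of the path, in electronic energy at B3LYP-D3(BJ)/def2-SVP in the gas phase. It has a -11.7 kcal/mol reaction energy between the minima at the two ends of the path, in electronic energy at ωB97M-V/def2-TZVP//B3LYP-D3(BJ)/def2-SVP in the gas phase.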